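In the reactant `[H]/[O+:7]=[C-:3]\[CH:8](N=C)[C:2](=C)N` the carbon C3 is drawn with a negative formal charge and a double bond to the protonated oxygen O7, which is drawn with the positive charge. C3 has one further neighbour, C8. This carbon C8 bears one hydrogen, an imine nitrogen that ends in a methylene group, and the carbon C2. C2 in turn bears an amino group and a terminal methylene group, joined to it by a double bond. In the product `C=N/[CH:8]=[C:3](/[OH:7])[C:2](=C)N` the same C2, with both of its groups unchanged, stands on C3, and the formal charges are gone. The drawn structures thus fix what has to happen. The bond C2-C8 breaks and the bond C3-C2 forms, so that the aminovinyl group passes from C8 to its neighbour C3. In the same step C3-O7 drops to a single bond, which leaves a hydroxyl group on C3, and C3-C8 rises to a double bond. At the saddle point the three carbons C2, C3 and C8 form a ring, while the changing bond C3-O7 lies outside it.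

The saddle point and the minima on both sides were optimised at B3LYP-D3(BJ)/def2-SVP in the gas phase, and every other level enters as a single point on these structures. Two questions are open. How high is the barrier of this shift of a carbon group? By how much does the number differ when another level evaluates the same structures? A convention is needed here: what follows is electronic energy at B3LYP-D3(BJ)/def2-SVP in the gas phase wherever nothing else is named, with each barrier counted from the minimum at the reactant end of the path.

The dispersion term is taken by itself: at B3LYP-D3(BJ)/def2-SVP, in electronic energy, the D3(BJ) dispersion term moves the barrier, counted from the minimum at the reactant end of the path, by 0.6 kcal/mol, which counts as about the same. Next come the two levels with the triple-zeta basis set. For the first of them, in electronic energy in the gas phase, the change from B3LYP-D3(BJ)/def2-SVP to M06-2X/def2-TZVP//B3LYP-D3(BJ)/def2-SVP raises the barrier, counted from the minimum at the reactant end of the path, by 1.2 kcal/mol. For the second, in electronic energy in the gas phase, the change from B3LYP-D3(BJ)/def2-SVP to ωB97M-V/def2-TZVP//B3LYP-D3(BJ)/def2-SVP raises the barrier, counted from the minimum at the reactant end of the path, by 3.8 kcal/mol.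

The barriers themselves come in the same order of levels. The starting value for the migration of C2 is a 20.6 kcal/mol barrier in electronic energy above the minimum at the reactant end of the path at B3LYP-D3(BJ)/def2-SVP in the gas phase. With the dispersion term left out, the calculation yields a 20.0 kcal/mol barrier in electronic energy above the minimum at the reactant end of the path at B3LYP/def2-SVP//B3LYP-D3(BJ)/def2-SVP in the gas phase. The next single point on the optimised structures gives a 21.8 kcal/mol barrier in electronic energy above the minimum at the reactant end of the path at M06-2X/def2-TZVP//B3LYP-D3(BJ)/def2-SVP in the gas phase. The remaining single point comes out as a 24.4 kcal/mol barrier in electronic energy above the minimum at the reactant end of the path at ωB97M-V/def2-TZVP//B3LYP-D3(BJ)/def2-SVP in the gas phase.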